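Reaction as drawn, with the reacting atoms labelled: `[CH:9]#[N+:4][S-:5].CC(=O)c1ccc([C:3]#[CH:2])cc1>>CC(=O)c1ccc(-[c:3]2[s:5][n:4][cH:9][cH:2]2)cc1`. Start with what sits on those atoms. On the left partner, C9 carries a single hydrogen and is triply bonded to N4. N4 holds the formal plus charge and links C9 to S5, which holds the formal minus charge. On the other partner, C2 is the terminal alkyne carbon and carries its hydrogen. C3 carries the benzene ring, and an acetyl group stands para to the alkyne on that ring. The new bonds are C9-C2 and S5-C3. In the product, C3 still carries the aryl ring and has S5 as a neighbour, while N4 still stands between S5 and C9. The product holds a five-membered ring.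

As drawn, from left to right, this step is a 1,3-dipolar cycloaddition of a nitrile sulfide to an alkyne.

What could one say from the drawings alone? The forecaster reasoned that this dipole should be quite reactive because its sulfur end would be soft and its energy high. It judged that the barrier should reflect that reactivity. For the overall energy, the forecaster reasoned that two pi bonds would turn into two sigma bonds. It expected the new aromatic ring to add stabilisation. It assumed an energetic dipole with a weak nitrogen-sulfur linkage as the starting point. The forecaster concluded that the step should run strongly downhill.

Convention for everything below: barriers are counted from the separated molecules; unless something else is named they are given in electronic energy, in the gas phase, at ωB97M-V/def2-TZVP//B3LYP-D3(BJ)/def2-SVP.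

How high is the climb? The calculation arrives at a barrier in electronic energy above the separated molecules at ωB97M-V/def2-TZVP//B3LYP-D3(BJ)/def2-SVP in the gas phase that comes to 11.1 kcal/mol. The blind forecast of 12.0 kcal/mol for the barrier in electronic energy above the separated molecules at ωB97M-V/def2-TZVP//B3LYP-D3(BJ)/def2-SVP in the gas phase came out 0.9 kcal/mol too high, which counts as a hit.

Next, the starting point of the count. The same saddle point also carries a barrier in electronic energy above the complex of the two partners at ωB97M-V/def2-TZVP//B3LYP-D3(BJ)/def2-SVP in the gas phase that comes to 17.5 kcal/mol. How far apart do the two zeros lie? Counted from the complex of the two partners the barrier in electronic energy at B3LYP-D3(BJ)/def2-SVP in the gas phase is 7.9 kcal/mol higher than counted from the separated molecules. Keep basis-set superposition in mind: with a double-zeta basis, partners that sit close use each other's basis functions, so the complex and the saddle point both come out a few kcal/mol too low relative to the separated molecules.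

Now keep the structures fixed and change the method. With the saddle point and the minima on both sides kept as optimised at B3LYP-D3(BJ)/def2-SVP, the barrier in electronic energy above the separated molecules in the gas phase comes to 5.3 kcal/mol at B3LYP-D3(BJ)/def2-SVP, 4.7 kcal/mol at B3LYP-D3(BJ)/6-31G(d), 9.8 kcal/mol at ωB97X-D/def2-SVP and 11.1 kcal/mol at ωB97M-V/def2-TZVP. Each shift below is taken against the level of the geometries. Changing the basis set alone, in electronic energy in the gas phase, the change from B3LYP-D3(BJ)/def2-SVP to B3LYP-D3(BJ)/6-31G(d)//B3LYP-D3(BJ)/def2-SVP moves the barrier, counted from the separated molecules, by 0.6 kcal/mol, which counts as about the same. Changing the functional on the same basis set, in electronic energy in the gas phase, the change from B3LYP-D3(BJ)/def2-SVP to ωB97X-D/def2-SVP//B3LYP-D3(BJ)/def2-SVP raises the barrier, counted from the separated molecules, by 4.5 kcal/mol.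

Solvent comes last, with two continuum models for each of two media. Going from the gas phase to a conductor-like polarizable continuum model of acetonitrile at B3LYP-D3(BJ)/def2-SVP, in electronic energy, raises the barrier, counted from the separated molecules, by 2.0 kcal/mol, and going from the gas phase to the SMD (solvation model based on density) continuum model of acetonitrile at B3LYP-D3(BJ)/def2-SVP, in electronic energy, raises the barrier, counted from the separated molecules, by 1.8 kcal/mol. Going from the gas phase to a conductor-like polarizable continuum model of toluene at B3LYP-D3(BJ)/def2-SVP, in electronic energy, raises the barrier, counted from the separated molecules, by 1.1 kcal/mol, and going from the gas phase to the SMD (solvation model based on density) continuum model of toluene at B3LYP-D3(BJ)/def2-SVP, in electronic energy, raises the barrier, counted from the separated molecules, by 1.3 kcal/mol.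

Where does the step lead? The path has a reaction energy in electronic energy between the minima at the two ends of the path at ωB97M-V/def2-TZVP//B3LYP-D3(BJ)/def2-SVP in the gas phase that comes to -83.0 kcal/mol. It also carries a reaction energy in electronic energy between the minima at the two ends of the path at B3LYP-D3(BJ)/def2-SVP in the gas phase that comes to -77.0 kcal/mol. The two sides show a reaction energy in electronic energy between the separate, relaxed molecules of the two sides at ωB97M-V/def2-TZVP//B3LYP-D3(BJ)/def2-SVP in the gas phase that comes to -89.4 kcal/mol. The blind forecast of -68.0 kcal/mol for the reaction energy in electronic energy between the separate, relaxed molecules of the two sides at ωB97M-V/def2-TZVP//B3LYP-D3(BJ)/def2-SVP in the gas phase came out 21.4 kcal/mol too high.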